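Bonds to make, reading off `CC(=O)[N-:8][N+:7](C)=[CH2:2].CC[C:4]#[CH:3]>>CC[C:4]1=[CH:3][CH2:2][N:7](C)[N:8]1C(C)=O`: two form, C2-C3 and N8-C4, and none breaks. The step drawn here, read from left to right, is a 1,3-dipolar cycloaddition of an azomethine imine to an alkyne. On the left stands `[CH2:2]=[N+:7](C)[N-:8]C(C)=O`: N7 carries a methyl group and a positive formal charge and is double-bonded to C2, a methylene end, while N8 carries an acetyl group and a negative formal charge. Its partner `[CH:3]#[C:4]CC` is a terminal alkyne: C3 bears one hydrogen, C4 bears an ethyl group, and C3-C4 is a triple bond. Worth writing down which end meets which: the ethyl-bearing alkyne carbon takes the acetylated nitrogen, and the hydrogen-bearing one takes the methylene carbon. In `CC[C:4]1=[CH:3][CH2:2][N:7](C)[N:8]1C(C)=O`, C2-N7 drops to a single bond and C3-C4 stands as a double bond. The new ring has five members, C2, C3, C4, N8 and N7, and neither nitrogen carries a formal charge any more. C4 is now bonded to N8, C3 and the ethyl group, with no hydrogen on it. No structure was relaxed in a solvent model: each such model acts on the gas-phase geometries as they are; the barriers told here are electronic energies, all at B3LYP-D3(BJ)/def2-SVP; a barrier is counted from the separated molecules. In the gas phase this step's barrier is 8.1 kcal/mol; in a conductor-like polarizable continuum model of toluene it is 9.4 kcal/mol: the change of medium shifts the barrier by +1.3 kcal/mol. Among the steps counted for the class, 187 in all, eight of ten shifts lie from +1.0 kcal/mol to +3.0 kcal/mol, around a median of +1.7 kcal/mol; this step belongs to those counted and lies within that span. For a further step that belongs to this class, to get the barrier in the conductor-like model of toluene, add 1.7 kcal/mol to the one in the gas phase; the margin that goes with the estimate is 1.3 kcal/mol (so far does the span reach from its median); such a margin leaves the continuum model's own error aside; more than half of the median shift is margin here (1.3 kcal/mol of 1.7 kcal/mol): the direction carries to a further step, the size much less so. This step's barrier by the rule is 8.1 kcal/mol plus 1.7 kcal/mol, which is 9.8 kcal/mol, beside 9.4 kcal/mol computed in the conductor-like model of toluene; the gap, 0.4 kcal/mol, lies inside the margin; with nothing added the gap would be 1.3 kcal/mol.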